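Student: In `C=[N:5][C@H:1](N)[C@H:7](C)[O:2]C>>C=[N:5][C@H:7](C)[C@H:1](N)[O:2]C`, what has to happen to the bonds, and how high is the barrier?

Tutor: Begin with what the drawing shows. The reactant is `C=[N:5][C@H:1](N)[C@H:7](C)[O:2]C`. C1 and C7 are neighbouring saturated carbons, bonded to each other on both sides of the arrow. C1 carries an amino group, a hydrogen and the imine nitrogen N5, which is double-bonded to a methylene group. C7 carries a methyl group, a hydrogen and the methoxy oxygen O2. In the product, `C=[N:5][C@H:7](C)[C@H:1](N)[O:2]C`, the two heteroatoms have changed places. N5 sits on C7 and O2 sits on C1.

That gives four changing bonds. C1-N5 breaks and C7-O2 breaks. C1-O2 forms and C7-N5 forms. The four reacting atoms C1, N5, C7 and O2 make a ring of four atoms at the transition state. The amino group stays on C1 and the methyl group stays on C7.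

What would one expect with only the structures at hand? A forecaster who saw no number reasoned that both heteroatoms would have to bridge the bond between C1 and C7 in a single transition state. It reasoned that this arrangement should be costly, and that the lone pairs on nitrogen and oxygen would help only a little. The forecaster thought the amino group on C1 could relieve positive charge at that carbon. The forecaster judged the two sides to be close in energy, since each was thought to have one carbon bearing two heteroatoms. The forecaster concluded that the barrier would be governed by the bridged geometry alone. For the oxygen, the forecaster pictured an atom shared between C1 and C7. It reasoned that C7-O2 could be more broken than C1-O2 is made, because the amino group should stabilise charge at C1.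

Now the saddle point itself. The calculation gives C1-N5 at 2.42 Å and C7-O2 at 2.03 Å and C1-O2 at 2.23 Å and C7-N5 at 2.14 Å at the transition state. On the breaking bond to oxygen: the forecast of 1.95 Å for C7-O2 was 0.08 Å too short, which counts as a hit. On the forming bond to oxygen: the forecast of 2.05 Å for C1-O2 was 0.18 Å too short.

Lengths alone do not tell how far each bond has changed, and bond orders serve for that. A word on definitions: the bond orders are of Wiberg's kind, in the IAO basis and the charges are IAO charges, at B3LYP-D3(BJ)/def2-SVP on the data set's geometries. For the two breaking bonds the calculation finds that C1-N5 has made 83% of its change in bond order at the transition state, and C7-O2 has made 69% of its change in bond order. For the two forming bonds, C1-O2 has made 17% of its change in bond order, and C7-N5 has made 32% of its change in bond order. Look at each carbon in turn. At C1, C1-N5 is further along than C1-O2 at the transition state. At C7, C7-O2 is further along than C7-N5 at the transition state. On the two bonds to oxygen: the blind forecast that C7-O2 would be further along than C1-O2 at the transition state holds: at the transition state, C1-O2 is less advanced than C7-O2. Where does the charge sit on the four ring atoms? The calculation puts 0.13 e on C1 at the transition state and 0.08 e on C7, against -0.58 e on O2 and -0.38 e on N5. As for the position of the saddle point between the two sides, on average the four forming and breaking bonds stand at 50% of their change in bond order, and the transition state is central.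

Only now the energies. As a convention, energies are given in electronic energy at B3LYP-D3/TZVP in the gas phase, unless something else is named, and a barrier is counted from the reactant as the data set optimised it on its own. The energies are the RGD1 data set's own, at B3LYP-D3/TZVP; the set assigned the saddle point to this reaction with a trained classifier and reports no path followed from it at a DFT level; bond orders and charges are ours, at B3LYP-D3(BJ)/def2-SVP on the data set's geometries. The data set lists this step in the opposite direction: the side told here as the reactant is the one that it lists as the product, and the barrier told here is counted from the data set's own energies of the saddle point and of that side.

For the swap of the two heteroatoms the calculation gives a barrier of 76.0 kcal/mol in electronic energy at B3LYP-D3/TZVP in the gas phase (above the reactant as the data set optimised it on its own). On that height: the blind forecast of 48.0 kcal/mol for the barrier in electronic energy at B3LYP-D3/TZVP in the gas phase (above the reactant as the data set optimised it on its own) was 28.0 kcal/mol too low. Comparing the two sides, the calculation gives a -2.9 kcal/mol reaction energy in electronic energy at B3LYP-D3/TZVP in the gas phase (between the molecules of the two sides, each as the data set optimised it on its own). For the way back it gives a reverse barrier of 79.0 kcal/mol in electronic energy at B3LYP-D3/TZVP in the gas phase (above the product as the data set optimised it on its own).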